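Start with the groups that sit on or next to the reacting atoms, and read them off the drawing: `CC(C)(C)O/[CH:7]=[CH:9]/[CH2:8][B:3](C)C>>CC(C)(C)O[C@H:7]([B:3](C)C)[CH:9]=[CH2:8]`. The step drawn here, read from left to right, is a 1,3-borotropic shift of an allylboron compound.

What do you find on the left? You find a chain of three carbons, C7, C9 and C8, with a substituent at each end. C7 carries one hydrogen and an oxygen, and that oxygen carries a tert-butyl group. C9, in the middle of the chain, carries one hydrogen and is joined to C7 by a double bond. C8 is a methylene carbon, joined to C9 by a single bond, and it carries the boron atom B3. And what does B3 carry? It has three carbon neighbours: C8 and two methyl groups. Boron is three-coordinate in both molecules as drawn, and no atom on either side bears a formal charge. The two structures are isomers.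

Which bonds change? There are four to follow. B3-C7 forms. B3-C8 breaks. C8-C9 rises to a double bond. C9-C7 drops to a single bond. So one bond forms, one breaks, and two change their order. What stays as drawn? The two methyl groups stay on boron, the tert-butyl group stays on its oxygen, and that oxygen stays on C7.

What is new on the right? C7 now bears four different groups: a hydrogen, the tert-butoxy oxygen, the dimethylboryl group and the vinyl group, and the drawing gives this centre one definite configuration. C8 is now the methylene end of that vinyl group, bonded to no atom but C9 and its two hydrogens.

Counted from the reactant at its lowest located minimum; in this class one molecule passes through the saddle point; all at B3LYP-D3(BJ)/def2-SVP, geometries and harmonic frequencies too, as an ideal gas at 298.15 K and 1 atm. A Gibbs free energy of activation adds to the electronic barrier the changes in zero-point energy, thermal enthalpy and, times minus the temperature, entropy. This reaction's barrier: 18.2 kcal/mol in electronic energy, 21.1 kcal/mol in free energy; the correction is +2.9 kcal/mol. By itself the entropy term is +3.3 kcal/mol: on one molecule's way to the saddle point, translation and nearly all rotation stay as they were. 131 reactions of the class are counted: their median correction is +2.8 kcal/mol, and four of five run from +1.4 kcal/mol to +4.1 kcal/mol; here it lies inside that range. A margin of 1.4 kcal/mol around the electronic barrier plus 2.8 kcal/mol took in at least four in five of these reactions: keep it for a further reaction. For this reaction the sum is 21.0 kcal/mol, the computed barrier 21.1 kcal/mol: a gap of 0.1 kcal/mol, inside the margin.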